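Which bonds have to be made and broken in `CO[C:1]([CH2:6][C@@H:9](C)[CH:8]=[CH2:4])=[CH2:7]>>CO[C:1](=[CH2:6])[CH2:7][CH2:4]/[CH:8]=[CH:9]\C`? C4-C7 forms and C9-C6 breaks. C1 carries the methoxy group and a double bond to C7, C6 joins C1 to C9, and C9 carries the methyl group and C8, which has a double bond to C4. The carbons C7, C1, C6, C9, C8 and C4 make a chain of six, and its two ends are the atoms that join. Along that chain C8-C9 rises to a double bond and C6-C1 rises to a double bond, while C4-C8 drops to a single bond and C1-C7 drops to a single bond. As drawn, from left to right, this step is a Cope rearrangement.

What does the path between these two structures pass through? There is a saddle point, optimised with the minima on both sides at B3LYP-D3(BJ)/def2-SVP in gas phase. At that saddle point the reacting atoms form a ring of six atoms in a boat shape, lying roughly as in the boat form of cyclohexane. Every other level in this text is a single point on those same geometries.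

How high is the saddle point above the reactant, and how far does the number differ from one level to the next? And what separates the two ends of the step at each level? Unless something else is named, barriers are counted from the reactant at its lowest located minimum and given in electronic energy, in the gas phase, at B3LYP-D3(BJ)/def2-SVP.

Start with the shifts, each taken from the geometry's own level. Two single points differ from that level in the basis set alone. For one of them, with B3LYP-D3(BJ)/def2-SVP as the reference, B3LYP-D3(BJ)/6-31G(d)//B3LYP-D3(BJ)/def2-SVP moves the barrier, counted from the reactant at its lowest located minimum, by no more than 0.4 kcal/mol, in electronic energy in the gas phase: the two values count as about the same. For the other, with B3LYP-D3(BJ)/def2-SVP as the reference, B3LYP-D3(BJ)/def2-TZVP//B3LYP-D3(BJ)/def2-SVP moves the barrier, counted from the reactant at its lowest located minimum, by no more than 0.8 kcal/mol, in electronic energy in the gas phase: the two values count as about the same.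

Three further single points use other functionals, two of them with another basis set as well. Among these, with B3LYP-D3(BJ)/def2-SVP as the reference, M06-2X/6-31G(d)//B3LYP-D3(BJ)/def2-SVP gives a barrier, counted from the reactant at its lowest located minimum, that is 5.2 kcal/mol higher, in electronic energy in the gas phase. Next, with B3LYP-D3(BJ)/def2-SVP as the reference, PBE0-D3(BJ)/def2-SVP//B3LYP-D3(BJ)/def2-SVP gives a barrier, counted from the reactant at its lowest located minimum, that is 2.7 kcal/mol higher, in electronic energy in the gas phase. Last of the three, with B3LYP-D3(BJ)/def2-SVP as the reference, ωB97X-D/def2-TZVP//B3LYP-D3(BJ)/def2-SVP gives a barrier, counted from the reactant at its lowest located minimum, that is 6.9 kcal/mol higher, in electronic energy in the gas phase.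

Now the barriers themselves, in the same order of levels, with the geometry's own level placed at the head. With the saddle point and the minima on both sides kept as optimised at B3LYP-D3(BJ)/def2-SVP, the barrier in electronic energy above the reactant at its lowest located minimum in the gas phase comes to 41.6 kcal/mol at B3LYP-D3(BJ)/def2-SVP, 41.2 kcal/mol at B3LYP-D3(BJ)/6-31G(d), 40.8 kcal/mol at B3LYP-D3(BJ)/def2-TZVP, 46.8 kcal/mol at M06-2X/6-31G(d), 44.3 kcal/mol at PBE0-D3(BJ)/def2-SVP and 48.5 kcal/mol at ωB97X-D/def2-TZVP.

The two ends of the step remain, reactant and product, taken in the same order again. The calculation arrives at a reaction energy that comes to -1.0 kcal/mol between the reactant and the product, each at its lowest located minimum, in electronic energy at B3LYP-D3(BJ)/def2-SVP in the gas phase. Beside it stands a reaction energy that comes to -1.1 kcal/mol between the reactant and the product, each at its lowest located minimum, in electronic energy at B3LYP-D3(BJ)/6-31G(d)//B3LYP-D3(BJ)/def2-SVP in the gas phase. Next comes a reaction energy that comes to -0.8 kcal/mol between the reactant and the product, each at its lowest located minimum, in electronic energy at B3LYP-D3(BJ)/def2-TZVP//B3LYP-D3(BJ)/def2-SVP in the gas phase. Then comes a reaction energy that comes to -0.2 kcal/mol between the reactant and the product, each at its lowest located minimum, in electronic energy at M06-2X/6-31G(d)//B3LYP-D3(BJ)/def2-SVP in the gas phase. After that stands a reaction energy that comes to -1.2 kcal/mol between the reactant and the product, each at its lowest located minimum, in electronic energy at PBE0-D3(BJ)/def2-SVP//B3LYP-D3(BJ)/def2-SVP in the gas phase. The last single point gives a reaction energy that comes to -0.5 kcal/mol between the reactant and the product, each at its lowest located minimum, in electronic energy at ωB97X-D/def2-TZVP//B3LYP-D3(BJ)/def2-SVP in the gas phase.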